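Two bonds have to be made in `C/[N+:2]([O-:3])=[CH:7]/c1cccs1.C[CH:6]=[CH2:5]>>C[N:2]1[O:3][C@H:6](C)[CH2:5][C@@H:7]1c1cccs1`: C7-C5 and O3-C6. Meanwhile C7-N2 drops to a single bond, and C5-C6 drops to a single bond. Now read the product. N2, O3, C6, C5 and C7 make up a ring of five atoms; N2 keeps its methyl group, C7 carries the thiophene ring, and C6 carries the methyl group of `C=CC`. The step drawn here, read from left to right, is a 1,3-dipolar cycloaddition of a nitrone to an alkene. The saddle point we discuss today is the exo one, and its reacting atoms form a ring of five atoms.

So what do you quote when somebody asks for the barrier of this step? Does the kind of energy change your answer? Does the level of theory, or the medium?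

Let us fix a starting point. For this class, the level is ωB97M-V/def2-TZVP//B3LYP-D3(BJ)/def2-SVP in the gas phase, the energies are given in electronic energy and a barrier is counted from the complex of the two partners, unless something else is named. On that footing the step has a barrier of 21.0 kcal/mol above the complex of the two partners, in electronic energy at ωB97M-V/def2-TZVP//B3LYP-D3(BJ)/def2-SVP in the gas phase.

Begin with the kinds of energy. Put in the zero-point energy and you reach a barrier of 21.8 kcal/mol above the complex of the two partners, in electronic energy with zero-point energy at ωB97M-V/def2-TZVP//B3LYP-D3(BJ)/def2-SVP in the gas phase.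

What is the enthalpy of activation? It is the heat taken up at constant pressure in going from the starting structure to the saddle point. For our step you get a barrier of 20.4 kcal/mol above the complex of the two partners, in enthalpy at ωB97M-V/def2-TZVP//B3LYP-D3(BJ)/def2-SVP in the gas phase.

Free energy comes next, in its harmonic form, and you get a barrier of 25.5 kcal/mol above the complex of the two partners, in free energy (harmonic, 1 atm) at ωB97M-V/def2-TZVP//B3LYP-D3(BJ)/def2-SVP in the gas phase.

What if the low modes get their own treatment? Then the step has a barrier of 23.9 kcal/mol above the complex of the two partners, in free energy (low modes after Grimme, 1 atm) at ωB97M-V/def2-TZVP//B3LYP-D3(BJ)/def2-SVP in the gas phase.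

What about the standard state? Switch it, and the harmonic treatment gives a barrier of 25.5 kcal/mol above the complex of the two partners, in free energy (harmonic, 1 M) at ωB97M-V/def2-TZVP//B3LYP-D3(BJ)/def2-SVP in the gas phase. The low-mode treatment gives a barrier of 23.9 kcal/mol above the complex of the two partners, in free energy (low modes after Grimme, 1 M) at ωB97M-V/def2-TZVP//B3LYP-D3(BJ)/def2-SVP in the gas phase.

Now keep the geometries and change the level of theory. What do you get? The barrier in electronic energy above the complex of the two partners in the gas phase, always with the saddle point and the minima on both sides as optimised at B3LYP-D3(BJ)/def2-SVP, comes to 18.9 kcal/mol at B3LYP-D3(BJ)/def2-SVP, 18.1 kcal/mol at M06-2X/6-31G(d), 19.8 kcal/mol at PBE0-D3(BJ)/def2-TZVP, 23.6 kcal/mol at ωB97X-D/def2-TZVP and 21.0 kcal/mol at ωB97M-V/def2-TZVP.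

Take one of these against the geometry's own level. With B3LYP-D3(BJ)/def2-SVP as the reference, ωB97X-D/def2-TZVP//B3LYP-D3(BJ)/def2-SVP gives a barrier, counted from the complex of the two partners, that is 4.7 kcal/mol higher, in electronic energy in the gas phase.

Last comes the medium around the molecules. What happens in the first solvent? The barrier, counted from the complex of the two partners, rises by 1.5 kcal/mol on the way from the gas phase into a conductor-like polarizable continuum model of acetonitrile, at B3LYP-D3(BJ)/def2-SVP, in electronic energy. And in the second solvent? The barrier, counted from the complex of the two partners, moves by 0.8 kcal/mol on the way from the gas phase into a conductor-like polarizable continuum model of toluene, at B3LYP-D3(BJ)/def2-SVP, in electronic energy: the two values count as about the same.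

Where does the step lead?

The step has a -23.5 kcal/mol reaction energy between the minima at the two ends of the path, in electronic energy at ωB97M-V/def2-TZVP//B3LYP-D3(BJ)/def2-SVP in the gas phase.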